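`C[C:3]#[N+:1][S-:7].C[C:2](C)=[CH:6]C=O`

What happens to the barrier of this ring closure when the methyl group on C3 is replaced by a difluoromethyl group?

Start with the drawings. The methyl member begins from `C[C:3]#[N+:1][S-:7]`, the difluoromethyl member begins from `FC(F)[C:3]#[N+:1][S-:7]`, and both meet the same aldehyde, `C[C:2](C)=[CH:6]C=O`. In the first partner, C3 is triple-bonded to N1, and N1 carries S7. In the aldehyde, C2 bears two methyl groups, while C6 bears a hydrogen and the formyl group. Two bonds form: C3-C6 and S7-C2. C6-C2 drops to a single bond, and C3-N1 drops to a double bond. The one group that differs stands directly on C3, an atom that gains a bond.

From these structures the forecaster reasoned that the partner bearing C3 would donate electrons into the aldehyde. A poorer donor should then face a taller barrier. The two fluorines were expected to pull density out of that partner and lower its donor orbital. The sulfur should then be less nucleophilic toward C2. The forecaster judged the methyl partner to be the better donor. The forecaster concluded that the methyl member would have the lower barrier. It guessed the size of the gap as well.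

In the calculation, energies are given in electronic energy at ωB97M-V/def2-TZVP//B3LYP-D3(BJ)/def2-SVP in the gas phase, unless something else is named, and a barrier is counted from the separated molecules. The blind forecast that the methyl member would have the lower barrier does not hold: the barrier in electronic energy above the separated molecules at ωB97M-V/def2-TZVP//B3LYP-D3(BJ)/def2-SVP in the gas phase for the difluoromethyl member, 4.7 kcal/mol, is lower than that for the methyl member, 6.1 kcal/mol. As for the size, the blind forecast of 1.5 kcal/mol for the gap by which the methyl member would lie below the other, both barriers taken in electronic energy above the separated molecules at ωB97M-V/def2-TZVP//B3LYP-D3(BJ)/def2-SVP in the gas phase, came out 2.9 kcal/mol too large. Set side by side, the barrier in electronic energy above the separated molecules at ωB97M-V/def2-TZVP//B3LYP-D3(BJ)/def2-SVP in the gas phase of the methyl member lies 1.4 kcal/mol above that of the difluoromethyl member.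

Now look at the two transition states, each of which has the formyl group s-trans to the reacting C6-C2 double bond. Charges are IAO charges and bond orders are Wiberg bond orders in the IAO basis, at B3LYP-D3(BJ)/def2-SVP. The transition state is early in both members. The change was made on C3. That atom is the place to look next. At this point of the path, the charge on C3 at the transition state of the methyl member, 0.17 e, is more positive than that at the transition state of the difluoromethyl member, 0.09 e. What of the other charges and the overall progress of the forming bonds? The two members are about the same in the mean share of their change in bond order that the two forming bonds have made, the charge on S7, the charge on C6 and the charge on C2, all at the transition state.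

Both forming bonds, C3-C6 and S7-C2, deserve one further question: how evenly do they advance? The synchronicity at the transition state of the methyl member, 0.85, is smaller than that at the transition state of the difluoromethyl member, 0.96. At the transition state of the difluoromethyl member, S7-C2 and C3-C6 are about equally far along.

Where does each step end once the ring has closed? The reaction energy in electronic energy between the separate, relaxed molecules of the two sides at ωB97M-V/def2-TZVP//B3LYP-D3(BJ)/def2-SVP in the gas phase for the difluoromethyl member, -55.8 kcal/mol, is lower than that for the methyl member, -45.4 kcal/mol.

One question remains: how far does the effect hang on the level? The barrier in electronic energy above the separated molecules at B3LYP-D3(BJ)/def2-SVP in the gas phase for the methyl member, 2.8 kcal/mol, is higher than that for the difluoromethyl member, 1.3 kcal/mol.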